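On the left of `CC(C)O[C:5]([N-:4][N+:9]#[C:2]C)=[C:8](C)[CH3:1]>>CC(C)O/[C:5](=[N:4]/[N:9]=[CH:2]/C)[C:8](C)=[CH2:1]`, the nitrile carbon C2 carries a methyl group, and C1 is itself a methyl carbon, one of two methyl groups on the far vinyl carbon C8. The inner vinyl carbon C5 carries an isopropoxy group through its oxygen.

The step drawn here, read from left to right, is a [1,6] shift of hydrogen from a methyl group, cis to the dipole on the far carbon of the vinyl group, to the nitrile carbon of an N-vinyl nitrile imine, giving an azine. This shift is one of two rival steps of this nitrile imine, and this calculation does not show it to beat the other, ring closure to a 4H-pyrazole; with an alkoxy group on its inner carbon the product has an azine's skeleton, but strictly it is a hydrazonate ester.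

The molecule on the left, `C[C:2]#[N+:9][N-:4][C:5](OC(C)C)=[C:8](C)[CH3:1]`, is an open chain with two formal charges, minus on N4 and plus on N9. The molecule on the right, `[CH2:1]=[C:8](C)/[C:5](=[N:4]\[N:9]=[CH:2]\C)OC(C)C`, has no formal charges. The chain from C1 through C8, C5, N4 and N9 to C2 counts six atoms, and H1 stands at one end of that chain on the left and at the other end on the right. The C1-H1 bond breaks, and C2-H1 is the new bond. C2 holds the former H1 beside its methyl group on the product side, and C1 is a methylene end. C1-C8 rises to a double bond. C8-C5 drops to a single bond. C5-N4 rises to a double bond. N9-C2 is drawn triple on the left and double on the right.

For both reaction energies the reactant side's energy is taken off the product side's: a difference between the reactant and the product, each at its lowest located minimum; geometries, harmonic frequencies and energies are all computed at B3LYP-D3(BJ)/def2-SVP in the gas phase; the class is one in which one molecule becomes another; ideal gases, 1 atm for each species, 298.15 K: so the free energies are defined; the entropy term is the step's change of entropy times minus the temperature, and entropy that is lost gives that term a plus sign. This step's reaction energy is -26.6 kcal/mol in electronic energy and -25.4 kcal/mol in free energy: a correction of +1.2 kcal/mol. As many molecules come out as went in, so free motion is neither won nor lost to speak of: the entropy term alone comes to +0.9 kcal/mol; the rest of the correction, +0.3 kcal/mol, is zero-point energy and thermal enthalpy. Leaving the class aside and counting all 17,607 computed steps in which one molecule becomes another, none larger than 26 non-hydrogen atoms, +0.1 kcal/mol is the median correction, and from -1.6 kcal/mol to +3.1 kcal/mol lie four in five; a step of an unknown class can go by the rule by the count of molecules: its electronic reaction energy alone, with a margin of 3.0 kcal/mol. The 99 steps counted for this class have their median correction at +1.4 kcal/mol, and four in five of the corrections lie between +0.6 kcal/mol and +2.5 kcal/mol; this step's own correction lies inside that range. With the class known, add 1.4 kcal/mol to a further step's electronic reaction energy to get the one in free energy, with a margin of 1.1 kcal/mol, the greatest distance from the median inside that range; at least four in five of the counted steps lie within it; the margins told here describe the correction's spread, not the reaction energy's accuracy; the class's margin, 1.1 kcal/mol, is more than half of its median correction's 1.4 kcal/mol: the class's rule tells the sign of the correction rather than its size. Worked on this step, the rule by the count of molecules keeps -26.6 kcal/mol; the calculation has -25.4 kcal/mol; the two lie 1.2 kcal/mol apart, inside the count's margin of 3.0 kcal/mol. Worked with the class's median, -26.6 kcal/mol plus 1.4 kcal/mol comes to -25.2 kcal/mol, which lies 0.2 kcal/mol from the computed -25.4 kcal/mol, inside the class's margin of 1.1 kcal/mol; here the class's rule comes nearer.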